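`COC(=O)[C:1]1=[CH:5]C[CH:2]=[CH:6]1.C[N:8]=[O:4]`

Let us look at what stands on the board. The ester group sits on C1, right beside C5, and C6 is the other ring neighbour of C1. C2 and C6 each carry a hydrogen, and a ring methylene links C5 to C2. On the other partner a methyl group stands on N8, which is double-bonded to O4. We draw the step in full: `COC(=O)[C:1]1=[CH:5]C[CH:2]=[CH:6]1.C[N:8]=[O:4]>>COC(=O)[C:1]1=[CH:6][C@H:2]2C[C@@H:5]1[O:4][N:8]2C`. As drawn, from left to right, this step is a hetero-Diels-Alder reaction of a diene with a heterodienophile.

Reading the drawing, we see that C2-N8 forms and C5-O4 forms. Around the ring, C1-C5 drops to a single bond, C2-C6 drops to a single bond and C6-C1 rises to a double bond. N8-O4 drops to a single bond as well.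

What would a forecaster make of this from the structures alone? The forecaster reasoned that a weakly pi-bonded and strongly electrophilic nitroso group would react with ease. It thought a ring holding its diene termini close should be the easiest kind of diene for such a partner. The ester on C1 was thought to slow the attack slightly. For the overall balance, the forecaster reasoned that trading two pi bonds for two new sigma bonds should be strongly downhill. It expected conjugation of the ester with the C6-C1 double bond to help. It expected the bicyclic framework and eclipsing in the new ring to temper that somewhat.

How high is the climb? For all that comes, energies are given in electronic energy at ωB97M-V/def2-TZVP//B3LYP-D3(BJ)/def2-SVP in the gas phase, unless something else is named, and a barrier is counted from the separated molecules. The calculation finds a barrier of 13.1 kcal/mol in electronic energy above the separated molecules at ωB97M-V/def2-TZVP//B3LYP-D3(BJ)/def2-SVP in the gas phase for the endo saddle point, where the reacting atoms form a ring of six atoms. The blind forecast of 11.0 kcal/mol for the barrier in electronic energy above the separated molecules at ωB97M-V/def2-TZVP//B3LYP-D3(BJ)/def2-SVP in the gas phase came out 2.1 kcal/mol too low.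

Now we walk along the kinds of energy. With zero-point energy we reach a barrier of 15.7 kcal/mol in electronic energy with zero-point energy above the separated molecules at ωB97M-V/def2-TZVP//B3LYP-D3(BJ)/def2-SVP in the gas phase. Enthalpy comes next, with a barrier of 14.7 kcal/mol in enthalpy above the separated molecules at ωB97M-V/def2-TZVP//B3LYP-D3(BJ)/def2-SVP in the gas phase. Free energy brings a barrier of 28.6 kcal/mol in free energy (harmonic, 1 atm) above the separated molecules at ωB97M-V/def2-TZVP//B3LYP-D3(BJ)/def2-SVP in the gas phase. Changing the standard state gives a barrier of 26.7 kcal/mol in free energy (harmonic, 1 M) above the separated molecules at ωB97M-V/def2-TZVP//B3LYP-D3(BJ)/def2-SVP in the gas phase.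

Grimme's treatment of low modes places each vibration's entropy between that of a harmonic oscillator and that of a free rotor, closer to the rotor the softer the vibration, while zero-point energy and enthalpy stay harmonic. With it we have a barrier of 29.0 kcal/mol in free energy (low modes after Grimme, 1 atm) above the separated molecules at ωB97M-V/def2-TZVP//B3LYP-D3(BJ)/def2-SVP in the gas phase. The other standard state then has a barrier of 27.1 kcal/mol in free energy (low modes after Grimme, 1 M) above the separated molecules at ωB97M-V/def2-TZVP//B3LYP-D3(BJ)/def2-SVP in the gas phase.

Next we keep the structures and change the method: with the saddle point and the minima on both sides kept as optimised at B3LYP-D3(BJ)/def2-SVP, the barrier in electronic energy above the separated molecules in the gas phase comes to 4.1 kcal/mol at B3LYP-D3(BJ)/def2-SVP, 10.7 kcal/mol at B3LYP/6-31G(d), 2.5 kcal/mol at PBE0-D3(BJ)/def2-SVP, 11.5 kcal/mol at ωB97X-D/6-311+G(d,p) and 13.1 kcal/mol at ωB97M-V/def2-TZVP. We can also hold each method against the one that made the geometries. Set against B3LYP-D3(BJ)/def2-SVP, B3LYP/6-31G(d)//B3LYP-D3(BJ)/def2-SVP raises the barrier, counted from the separated molecules, by 6.6 kcal/mol, both in electronic energy in the gas phase. Set against B3LYP-D3(BJ)/def2-SVP, PBE0-D3(BJ)/def2-SVP//B3LYP-D3(BJ)/def2-SVP lowers the barrier, counted from the separated molecules, by 1.6 kcal/mol, both in electronic energy in the gas phase. And set against B3LYP-D3(BJ)/def2-SVP, ωB97X-D/6-311+G(d,p)//B3LYP-D3(BJ)/def2-SVP raises the barrier, counted from the separated molecules, by 7.4 kcal/mol, both in electronic energy in the gas phase.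

Where does the step lead? The path ends with a -14.3 kcal/mol reaction energy in electronic energy between the minima at the two ends of the path at ωB97M-V/def2-TZVP//B3LYP-D3(BJ)/def2-SVP in the gas phase. We also note a -12.1 kcal/mol reaction energy in electronic energy between the minima at the two ends of the path at B3LYP-D3(BJ)/def2-SVP in the gas phase. We close on a -18.7 kcal/mol reaction energy in electronic energy between the separate, relaxed molecules of the two sides at ωB97M-V/def2-TZVP//B3LYP-D3(BJ)/def2-SVP in the gas phase. The blind forecast of -34.0 kcal/mol for the reaction energy in electronic energy between the separate, relaxed molecules of the two sides at ωB97M-V/def2-TZVP//B3LYP-D3(BJ)/def2-SVP in the gas phase came out 15.3 kcal/mol too low.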